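The diene `[CH2:7]=[CH:3]/[CH:8]=[CH:1]/C` carries a methyl group on C1, while its other terminus, C7, is an unsubstituted methylene end. In the partner `[CH2:5]=[CH:9]C(=O)C(F)(F)F` the alkene carbon C9 bears a ketone carbonyl whose other substituent is a trifluoromethyl group, and C5 is again a plain methylene end. The labelled reaction is `C/[CH:1]=[CH:8]/[CH:3]=[CH2:7].O=C(C(F)(F)F)[CH:9]=[CH2:5]>>C[C@@H:1]1[CH:8]=[CH:3][CH2:7][CH2:5][C@@H:9]1C(=O)C(F)(F)F`. Two bonds form, C7-C5 and C1-C9, and a cyclohexene results in which the methyl group and the trifluoromethyl ketone group stand on neighbouring ring carbons. Within the diene, C7-C3 drops to a single bond, C8-C1 drops to a single bond, and C3-C8 rises to a double bond. In the alkene, C5-C9 drops to a single bond. At the transition state the reacting atoms form a ring of six atoms, in the endo shape, with the ketone carbonyl group s-cis to the C5-C9 double bond.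

The forecaster reasoned that the carbonyl group and the trifluoromethyl group both pull electron density from the alkene, so that its empty orbital should lie very low. It reasoned that the methyl group should push up the filled orbital of the diene. The forecaster judged the pairing of the methyl-bearing end with the carbonyl-bearing carbon to be the electronically matched one, and a low barrier was therefore expected. For the reaction energy, the forecaster argued that trading two pi bonds for two sigma bonds should release much energy, and that the substituents would change this only slightly.

For the energies, the level is ωB97M-V/def2-TZVP//B3LYP-D3(BJ)/def2-SVP in the gas phase and the energies are given in electronic energy, unless something else is named; a barrier is counted from the separated molecules. For the height of the saddle point, the calculation finds a barrier of 10.8 kcal/mol in electronic energy above the separated molecules at ωB97M-V/def2-TZVP//B3LYP-D3(BJ)/def2-SVP in the gas phase. The blind forecast of 11.0 kcal/mol for the barrier in electronic energy above the separated molecules at ωB97M-V/def2-TZVP//B3LYP-D3(BJ)/def2-SVP in the gas phase lies 0.2 kcal/mol over the calculated value and counts as a hit. As to the energy of ring formation, the blind forecast of -40.0 kcal/mol for the reaction energy in electronic energy between the separate, relaxed molecules of the two sides at ωB97M-V/def2-TZVP//B3LYP-D3(BJ)/def2-SVP in the gas phase lies 3.4 kcal/mol over the calculated value.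

The same saddle point carries other values at other levels: on the geometries optimised at B3LYP-D3(BJ)/def2-SVP, the saddle point's and those of the minima on both sides, the barrier in electronic energy above the separated molecules in the gas phase comes to 2.7 kcal/mol at B3LYP-D3(BJ)/def2-SVP, 12.9 kcal/mol at B3LYP/6-31G(d), 9.4 kcal/mol at M06-2X/def2-TZVP, 4.9 kcal/mol at PBE0-D3(BJ)/def2-TZVP and 10.8 kcal/mol at ωB97M-V/def2-TZVP. Counted as shifts, set against B3LYP-D3(BJ)/def2-SVP, B3LYP/6-31G(d)//B3LYP-D3(BJ)/def2-SVP raises the barrier, counted from the separated molecules, by 10.2 kcal/mol, both in electronic energy in the gas phase. Next, set against B3LYP-D3(BJ)/def2-SVP, M06-2X/def2-TZVP//B3LYP-D3(BJ)/def2-SVP raises the barrier, counted from the separated molecules, by 6.7 kcal/mol, both in electronic energy in the gas phase. Finally among the levels, set against B3LYP-D3(BJ)/def2-SVP, PBE0-D3(BJ)/def2-TZVP//B3LYP-D3(BJ)/def2-SVP raises the barrier, counted from the separated molecules, by 2.2 kcal/mol, both in electronic energy in the gas phase. The medium is varied at the geometry's own level. For acetonitrile, going from the gas phase to a conductor-like polarizable continuum model of acetonitrile at B3LYP-D3(BJ)/def2-SVP, in electronic energy, moves the barrier, counted from the separated molecules, by 0.8 kcal/mol, which counts as about the same, and going from the gas phase to the SMD (solvation model based on density) continuum model of acetonitrile at B3LYP-D3(BJ)/def2-SVP, in electronic energy, moves the barrier, counted from the separated molecules, by 0.9 kcal/mol, which counts as about the same. For toluene, going from the gas phase to a conductor-like polarizable continuum model of toluene at B3LYP-D3(BJ)/def2-SVP, in electronic energy, moves the barrier, counted from the separated molecules, by 0.3 kcal/mol, which counts as about the same, and going from the gas phase to the SMD (solvation model based on density) continuum model of toluene at B3LYP-D3(BJ)/def2-SVP, in electronic energy, moves the barrier, counted from the separated molecules, by 0.2 kcal/mol, which counts as about the same.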